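`C[Si:8](C)(C)[N:7](c1ccoc1)[CH:9]=[O:1]`

Three groups sit on N7 in `C[Si:8](C)(C)[N:7](c1ccoc1)[CH:9]=[O:1]>>C[Si:8](C)(C)[O:1]/[CH:9]=[N:7]/c1ccoc1`: a trimethylsilyl group through Si8, a furan ring through one of its carbons, and a formyl group through C9. As drawn, from left to right, this step is a 1,3-shift of a silyl group from nitrogen to oxygen. What is the molecule on the left, then? It is a formamide with no hydrogen on its nitrogen, and you can see that N7 has three single bonds to three different atoms: silicon, a ring carbon, and C9. C9 carries one hydrogen and a double bond to O1. Si8 carries three methyl groups besides N7. And the furan ring? You count five ring atoms, four carbons and one oxygen, and the carbon bound to N7 has no bond to that ring oxygen. What is the molecule on the right? It is an isomer of the left one, with its atoms in a new connection: O1 stands between Si8 and C9, and N7 stands between C9 and the furan ring. Which bond is new? Si8-O1 forms. Which bond is gone? Si8-N7 breaks. What happens between N7 and C9? N7-C9 rises to a double bond. And on the other side of C9? C9-O1 drops to a single bond. All energies are electronic energies in the gas phase; a reaction energy is the difference between the reactant and the product, each at its lowest located minimum; the two levels differ in how the energy is computed, not in the structures: the geometries are those of B3LYP-D3(BJ)/def2-SVP. This step's reaction energy is 2.3 kcal/mol at B3LYP-D3(BJ)/def2-SVP and 1.4 kcal/mol at ωB97M-V/def2-TZVP; the shift is -0.9 kcal/mol. Over 198 counted steps of this class, the median shift is -1.7 kcal/mol, with eight of ten between -2.9 kcal/mol and -1.3 kcal/mol; this step, one of those counted, lies over that span. For a further step in this class, take 1.7 kcal/mol off its reaction energy at B3LYP-D3(BJ)/def2-SVP to estimate the one at ωB97M-V/def2-TZVP, with a margin of 1.2 kcal/mol, as far as that span reaches from the median; what the margin covers is the shift's spread among the counted steps, not the error of either level. On this step: 2.3 kcal/mol less 1.7 kcal/mol gives 0.6 kcal/mol; the value computed at ωB97M-V/def2-TZVP is 1.4 kcal/mol; the two values lie 0.8 kcal/mol apart, inside the margin; since the margin is the span's longer side, a step beyond the end nearer the median can still lie inside it.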